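The forecaster had before it the two drawn structures, the bonds that change, the level and the medium. It had no number of the calculation. The reactant is `C#CNNC`, with labels `[CH:5]#[C:3][NH:6][NH:1][CH3:4]`: a methyl carbon C4 on N1, then N6, then the alkyne carbons C3 and C5, of which C5 is the terminal one. The product is `[H]/[N:1]=[NH+:6]/[C-:3]=[CH:5]\[CH3:4]`, drawn with a positive formal charge on N6 and a negative one on C3.

What must happen can be read off these drawings. C4-N1 breaks and C4-C5 forms, so the methyl group moves from one end of the chain to the other. The triple bond between C3 and C5 is drawn as a double bond in the product, and the bond between the two nitrogen atoms, single in the reactant, is drawn double.

How high should the barrier be? The forecaster reasoned that the methyl carbon would have to reach across the whole chain while staying partly bonded at both ends. It reasoned that a methyl carbon has no lone pair and no pi system to keep it bound during the transfer. The carbon was expected to become something like five-coordinate on the way. The forecaster concluded that the barrier should lie above those of hydrogen shifts, and that it should be very high.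

Where along the path should the saddle point sit? The forecaster argued that a product with separated charges would find no stabilisation from a solvent, and that it should therefore lie above the reactant. The forecaster inferred that the transition state should be late. The breaking bond was expected to be largely gone and the forming one already developed. The two distances were expected to be close to each other, with the forming bond guessed a little longer than the breaking one.

Now the geometry of the optimised saddle point. The forming bond comes out as C4-C5 at 2.20 Å at the transition state, to be set beside C4-C5 at 1.51 Å at the product end of the path. On this distance, the blind forecast of 2.15 Å for C4-C5 at the transition state was 0.05 Å too short, which counts as a hit.

The other bond of the migrating carbon is the one to nitrogen. The path starts with C4-N1 at 1.45 Å at the reactant end of the path, and the saddle point has C4-N1 at 2.17 Å at the transition state. The forecast of 2.05 Å for C4-N1 was 0.12 Å too short, which counts as a hit.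

What does the climb cost? For the energies that follow, the level is ωB97M-V/def2-TZVP//B3LYP-D3(BJ)/def2-SVP in the gas phase and the energies are given in electronic energy, unless something else is named; a barrier is counted from the minimum at the reactant end of the path. The calculation finds a barrier in electronic energy above the minimum at the reactant end of the path at ωB97M-V/def2-TZVP//B3LYP-D3(BJ)/def2-SVP in the gas phase that comes to 89.0 kcal/mol. As to this height, the blind forecast of 52.0 kcal/mol for the barrier in electronic energy above the minimum at the reactant end of the path at ωB97M-V/def2-TZVP//B3LYP-D3(BJ)/def2-SVP in the gas phase was 37.0 kcal/mol too low. Between the two ends of the path the computed result is a 15.9 kcal/mol reaction energy in electronic energy between the minima at the two ends of the path at ωB97M-V/def2-TZVP//B3LYP-D3(BJ)/def2-SVP in the gas phase.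

How far have the bonds come at the top? A convention is needed here: by bond order is meant the Wiberg bond order in the IAO basis, by charge the IAO charge, at B3LYP-D3(BJ)/def2-SVP. The methyl carbon keeps a C4-N1 bond order of 0.50 at the transition state and has a C4-C5 bond order of 0.44. The rest of the chain shows a C3-C5 bond order of 2.35 and an N6-N1 bond order of 1.28. In terms of progress, C4-C5 has covered 43% of the way to its product bond order, and C4-N1 has covered 53% of the way to its product bond order. For the pair, the two forming and breaking bonds have made 48% of their change in bond order on average. Further, along the path the bonds change in one stage.

The charges on the migrating carbon can be followed as well. The calculation has C4 with a charge of -0.28 e at the reactant end of the path and C4 with a charge of -0.42 e at the transition state.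

That leaves the question of where the saddle point stands between the two minima: the blind forecast that the transition state would be late does not hold: this is a central transition state.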